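Next to the triple bond of the alkyne stands a quaternary carbon, and a methyl group sits on the sulfur of its partner: `CC(=O)C(C)(C)[C:6]#[CH:4].C[S:2][OH:8]>>CC(=O)C(C)(C)/[CH:6]=[CH:4]/[S@@:2](C)=[O:8]`. As drawn, from left to right, this step is a syn addition of a sulfenic acid to an alkyne over five centres, giving the vinyl sulfoxide. The alkyne `[CH:4]#[C:6]C(C)(C)C(C)=O` is terminal: C4 bears one hydrogen, and C6 bears the quaternary carbon, which carries two methyl groups and an acetyl group. The carbonyl carbon of that acetyl group stands two bonds away from C6. In the partner `C[S:2][OH:8]`, S2 is bonded to the methyl group and to O8, and O8 bears H8. Two bonds form and one breaks, all in the same step. The O8-H8 bond breaks, and H8 ends up on the internal alkyne carbon, where C6-H8 forms. Sulfur bonds to the terminal alkyne carbon, where C4-S2 forms. In the product `CC(=O)C(C)(C)/[CH:6]=[CH:4]/[S@@:2](C)=[O:8]`, the link between C6 and C4 is drawn as a double bond. C6 now bears the former H8 beside the quaternary carbon, and C4 bears S2 beside its own hydrogen. S2 bears the methyl group, C4 and a doubly bonded oxygen, and it is drawn as a stereocentre.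

In this class two molecules meet at the saddle point; level, geometries and harmonic frequencies: B3LYP-D3(BJ)/def2-SVP; ideal gases, 298.15 K, 1 atm each; barriers count from the separated molecules. To the electronic barrier are added the changes in zero-point energy and thermal enthalpy and the entropy term, which is minus the temperature times the change in entropy. This step's barrier goes from 8.8 kcal/mol in electronic energy to 19.8 kcal/mol in free energy: by +11.0 kcal/mol. By itself the entropy term is +12.8 kcal/mol: two molecules that moved freely are one unit at the saddle point, and that motion is now vibration. Counted over 338 of the class's steps, the correction has a median of +10.7 kcal/mol; the middle four fifths reach from +9.4 kcal/mol to +12.2 kcal/mol; the step told here lies inside that range. Once 10.7 kcal/mol was added, the electronic barrier came within the margin, 1.5 kcal/mol, of the barrier in free energy in at least four of five counted steps; estimate a further step likewise. Here: 19.5 kcal/mol by the sum, 19.8 kcal/mol by the calculation: 0.3 kcal/mol apart, inside the margin.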